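`C/[N:2]=[CH:4]/C.C=[CH:9][NH:3]C`

Bonds to make and break, with N2, N3, C4 and C9 as the labelled atoms: `C/[N:2]=[CH:4]/C.C=[CH:9][NH:3]C>>C=[CH:9][N:2](C)[C@H:4](C)[NH:3]C`. Sorted by what happens to the bonds, this step stands with steps that start from two molecules, from a public data set, recomputed at one level, in which likewise two carbon-nitrogen bonds form, a carbon-nitrogen bond breaks and a carbon-nitrogen double bond becomes a single bond. The sorting looks at the changing bonds and at which of them share an atom, at nothing beyond in the molecules; the members hold up to 10 non-hydrogen atoms.

One partner is the imine `C/[CH:4]=[N:2]/C`, with a double bond between C4 and N2. C4 carries a hydrogen and a methyl group, and N2 carries a methyl group. The other partner is the enamine `C=[CH:9][NH:3]C`. Its nitrogen N3 carries a hydrogen, a methyl group and the vinyl group, which is attached through C9. C9 carries one hydrogen and is double-bonded to a methylene end.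

Two bonds form, N3-C4 and C9-N2. N3-C9 breaks, and C4-N2 drops to a single bond. At the saddle point of this step, N2, C4, N3 and C9 make a ring of four atoms. In the product `C=[CH:9][N:2](C)[C@H:4](C)[NH:3]C`, C4 bears N2, N3, a hydrogen and a methyl group, and it is drawn as a stereocentre. N2 bears the vinyl group, a methyl group and C4. N3 bears C4, a hydrogen and a methyl group.

Both barriers count from the separated molecules, at B3LYP-D3(BJ)/def2-SVP in the gas phase, with geometries and harmonic frequencies of that level; in this class two molecules meet at the saddle point. The energy that vibrations keep at absolute zero, the zero-point energy, differs between starting point and saddle point: that difference is added to the electronic barrier. In electronic energy the barrier is 59.6 kcal/mol, with zero-point energy 61.2 kcal/mol: this step's correction comes to +1.6 kcal/mol. +1.2 kcal/mol is the median correction over 102 of the class's steps, and +0.1 kcal/mol to +1.9 kcal/mol holds four in five of them; the step told here lies inside that range. A margin of 1.1 kcal/mol around the electronic barrier plus 1.2 kcal/mol took in at least four in five of these steps: keep it for a further step. The rule's answer for this step is 60.8 kcal/mol, the calculated barrier 61.2 kcal/mol; they part by 0.4 kcal/mol: inside the margin.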